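Read the drawing first and trust nothing else yet: `CO/[CH:5]=[CH:1]/[CH2:7][B:9](OC)OC.FC[CH:4]=[O:6]>>CO[C@H:5]([CH:1]=[CH2:7])[C@H:4](CF)[O:6][B:9](OC)OC`. A methoxy group sits on C5, and C5 is double-bonded to C1. C1 carries C7, the methylene carbon joined to B9, and B9 bears two methoxy groups of its own. In the other partner a fluoromethyl group sits on C4, the aldehyde carbon, which is double-bonded to O6. The step drawn here, read from left to right, is an allylboration of an aldehyde. As drawn, C5-C4 forms, B9-O6 forms and C7-B9 breaks. C1-C7 rises to a double bond, while C5-C1 and O6-C4 each drop to a single bond.

The forecaster mistakenly reasoned that the methoxy group on C5 would make that carbon more nucleophilic, when such a donor in fact makes the far alkene carbon, C1, more nucleophilic. It reasoned that the fluoromethyl group on C4 would make the carbonyl carbon more electrophilic. The forecaster argued that the two alkoxy groups on boron would weaken the activation of the carbonyl. It weighed these opposing effects and settled on a figure for the barrier above the complex. The forecaster pictured boron binding O6 at the outset. It expected C5-C4 to change before C7-B9. The transition state should sit roughly midway. The forecaster judged the whole event to be a single stage with no intermediate.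

Those are claims, and the calculation comes next. What follows is electronic energy at B3LYP-D3(BJ)/def2-SVP in the gas phase wherever nothing else is named, with each barrier counted from the complex of the two partners. Throughout, bond orders are Wiberg bond orders in the IAO basis.

How far is C5 from C4 at the start of the stretch, and what do B9-O6 and C7-B9 look like there? 2% into the stretch of the path in which the bonds change, the electronic energy at B3LYP-D3(BJ)/def2-SVP in the gas phase stands at 6.5 kcal/mol above the complex of the two partners; C5-C4 is 2.77 Å long (bond order 0.03), B9-O6 is 2.26 Å long (0.13), C7-B9 is 1.62 Å long (0.91).

Where, then, is the transition state? The transition state lies at 53% of the stretch of the path in which the bonds change. The blind forecast that the transition state would be central holds: judged by how far the bond changes have come, the transition state is central. At the saddle point C5, C1, C7, B9, O6 and C4 form a ring of six atoms, in a boat.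

And how high does that saddle point stand? The calculation puts there a barrier in electronic energy above the complex of the two partners at B3LYP-D3(BJ)/def2-SVP in the gas phase that comes to 16.1 kcal/mol. Beside it stands a barrier in electronic energy above the complex of the two partners at ωB97M-V/def2-TZVP//B3LYP-D3(BJ)/def2-SVP in the gas phase that comes to 20.7 kcal/mol. The blind forecast of 15.0 kcal/mol for the barrier in electronic energy above the complex of the two partners at B3LYP-D3(BJ)/def2-SVP in the gas phase was 1.1 kcal/mol too low, which counts as a hit.

Does C5-C4 really change before C7-B9? C5-C4 is half changed at 62% of the stretch of the path in which the bonds change, and C7-B9 is half changed at 62% of that stretch. The blind forecast that C5-C4 would change before C7-B9 along the path does not hold: along the path C5-C4 and C7-B9 change together.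

And B9-O6, does it keep pace with C7-B9? B9-O6 is half changed at 40% of the stretch of the path in which the bonds change, and along the path C7-B9 lags behind B9-O6. The blind forecast that the path would run in one stage holds: along the path the bonds change in one stage.

What remains of C7-B9 once the top is passed? 75% into the stretch of the path in which the bonds change, the electronic energy at B3LYP-D3(BJ)/def2-SVP in the gas phase stands at 5.2 kcal/mol above the complex of the two partners; C5-C4 is 1.87 Å long (bond order 0.72), B9-O6 is 1.43 Å long (0.95), C7-B9 is 2.10 Å long (0.26). At 75% of that stretch the path is not yet at its end: the energy there lies 37.0 kcal/mol above the minimum at the product end of the path. The calculation gives a -31.8 kcal/mol reaction energy in electronic energy between the minima at the two ends of the path at B3LYP-D3(BJ)/def2-SVP in the gas phase.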